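`C[C:8]1(C)[CH:4]=[CH:5][CH:7]=[C:2](c2cccc(F)c2)[S:6]1>>C[C:8](C)=[CH:4]/[CH:5]=[CH:7]\[C:2](c1cccc(F)c1)=[S:6]`

`CCO[C:2]1=[CH:7][CH:5]=[CH:4][C:8](C)(C)[S:6]1>>CCO[C:2](/[CH:7]=[CH:5]\[CH:4]=[C:8](C)C)=[S:6]`

The two reactions drawn here belong to one class: read from left to right, each is a six-electron ring opening of a 2H-thiopyran, in which the bond from sulfur to the saturated ring carbon breaks, to an open-chain thiocarbonyl compound with a cis middle double bond.

Same in both: the ring skeleton and the bond that breaks. The first scheme is the 3-fluorophenyl member, the second the ethoxy member. Each reactant is a six-membered ring of one sulfur and five carbons. Going round by label: S6, C2, C7, C5, C4, C8, then back to S6. C2-C7 and C4-C5 are drawn double. C8 is the saturated ring carbon and carries two methyl groups, while C7, C5 and C4 carry one hydrogen each.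

S6-C8 breaks, and no bond forms between atoms that were apart. Along the remaining chain, S6-C2 rises to a double bond, C8-C4 rises to a double bond and C5-C7 rises to a double bond, while C4-C5 drops to a single bond and C7-C2 drops to a single bond.

The one change between the members is the group on C2. The 3-fluorophenyl member has a benzene ring attached through one of its carbons, with fluorine meta to that carbon. The ethoxy member has an ethyl group on an oxygen, and that oxygen is the atom bonded to C2. C2 is next to S6, an end of the breaking bond, and its own bonds to S6 and C7 change order.

Each product is an open chain ending in a thiocarbonyl group, S6 on C2, with C2 still carrying its group. The middle double bond, C5-C7, is cis, and the far end is C4 double-bonded to C8 with its two methyl groups.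

The level and the medium stay the same throughout: B3LYP-D3(BJ)/def2-SVP, in the gas phase; at 1.0 kcal/mol or less a gap counts as too close to call; the zero of both barriers is the reactant at its lowest located minimum; the geometries come from B3LYP-D3(BJ)/def2-SVP for both kinds of energy, the harmonic frequencies from the same level; for the free energies every molecule counts as an ideal gas at 1 atm and 298.15 K.

In electronic energy, the 3-fluorophenyl member has a barrier of 25.3 kcal/mol and the ethoxy member one of 16.4 kcal/mol; the gap is 8.9 kcal/mol, and the lower barrier is the ethoxy member's.

In free energy one finds a barrier of 23.5 kcal/mol for the 3-fluorophenyl member and of 15.3 kcal/mol for the ethoxy member; between the two lies a gap of 8.2 kcal/mol, the ethoxy member being the lower.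

From electronic energy to free energy the 3-fluorophenyl member's barrier moves by -1.8 kcal/mol and the ethoxy member's by -1.1 kcal/mol; taken as the ethoxy member's barrier less the 3-fluorophenyl member's, the gap is -8.9 kcal/mol in electronic energy and -8.2 kcal/mol in free energy, a move of 0.7 kcal/mol.

Among 263 counted pairs that 242 reactions of the class form, a single barrier moves by a median of 1.6 kcal/mol, the gap of a pair by a median of 0.2 kcal/mol, signs left aside; eight of ten gaps keep within 0.7 kcal/mol; counted over the 160 pairs whose gap is called in electronic energy: the same order in free energy in 150, the other order in none, too close to call in 10; this pair is among those counted.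

With a further pair of the class in view, the gap in electronic energy carries over to free energy as it is, within 0.7 kcal/mol in eight cases of ten; a single barrier is another matter: its median move, 1.6 kcal/mol, is at least twice the gap's, 0.2 kcal/mol; these numbers leave aside how near the harmonic treatment comes to the truth.

This pair's gap moves by 0.7 kcal/mol, within the 0.7 kcal/mol that eight of ten keep; the ethoxy member has the lower barrier in electronic energy and in free energy alike: the order holds.

How often such an estimate holds was counted on some computed cases of the class; for further cases it may hold less often.

Outside that comparison, on the same geometries, the more reliable ωB97M-V/def2-TZVP gives electronic barriers of 33.0 kcal/mol for the 3-fluorophenyl member and 25.4 kcal/mol for the ethoxy member.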